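The forecaster's first thought on seeing `c1ccc(cc1/C=N/n1c(S)nnc1-c1[cH:9][cH:8][c:3](O)cc1)O.[CH3:2]>>O[C:3]1=CC=C([CH:9][C@@H:8]1[CH3:2])c1nnc(n1/N=C/c1cccc(c1)O)S` was that the methyl radical should attack C8 and break up the aromatic ring.

The change drawn is an attack of a small carbon radical at a ring carbon of a six-membered aromatic ring.

As drawn, C8 carries a hydrogen and sits between C9 and C3, and C3 bears the hydroxyl group. C8-C2 forms. C3-C8 falls to a single bond in the product, and C8-C9 turns into a single bond there too.

The forecaster reasoned that the unpaired electron would spread over C9, C3 and the ring carbon para to C8. It expected the hydroxyl oxygen on C3 to give a slight stabilisation. It thought the triazole ring would add little. The forecaster judged the methyl radical nearly neutral in polarity, and it expected the ring neither to help nor to hinder the attack. It reasoned that the new sigma bond would offset the loss of the aromatic ring early. The forecaster thought the main cost would be entropic. It reasoned that two separated species would become one, and it argued that the methyl radical would give up its translational and rotational freedom. The forecaster judged the step exothermic in enthalpy. It inferred an early transition state with the forming bond long.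

A chemist wants the geometry first and the energy second, and the calculation can now speak to both. For the numbers below, the scale is gas-phase free energy (Grimme's treatment of low modes, 298 K, 1 atm), from the separate molecules.

The neural network potential OrbMol v2 supplied the energies and coordinates.

Take the ring around the point of attack. Around C8 the ring has C3-C8 measuring 1.39 Å at the start of the path and a C8-C9 distance of 1.39 Å at the reactant end.

Now the bond that matters most to the chemist. The forming bond shows C8-C2 measuring 2.18 Å at the transition state. The guess of 2.29 Å for C8-C2 ended up 0.11 Å too long.

Back in the ring, the picture has C3-C8 of length 1.41 Å at the saddle and a C8-C9 distance of 1.41 Å at the saddle. Next come a C8-C2 distance of 1.55 Å at the end of the path, a C3-C8 distance of 1.50 Å at the product end of the path and a C8-C9 distance of 1.50 Å at the product end.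

That leaves the energy, the part that tells a chemist what the step costs. For the overall step the computation gives a reaction energy that comes to -2.3 kcal/mol between the separated, relaxed molecules of both sides.

How high is the climb to the saddle point? The addition has a barrier that comes to 20.3 kcal/mol. The blind forecast of 16.5 kcal/mol for the barrier turned out 3.8 kcal/mol too low. The path began from a single starting conformer. The potential approximates ωB97M-V/def2-TZVPD. To agree with DFT on similar steps, the energy of the separated reactants was raised by four tenths of a kcal/mol.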